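How far have the bonds come at the transition state of this step, and how high is its barrier?

Take the step as drawn: `COc1cccc([C@H:9]([CH:4]=[CH2:3])[O:5][C:7](C(Cl)(Cl)Cl)=[NH:6])c1>>COc1cccc(/[CH:9]=[CH:4]\[CH2:3][NH:6][C:7](C(Cl)(Cl)Cl)=[O:5])c1`. The forecaster reasoned that an amide carbonyl in place of an imidate would give the step a strong driving force, and that the new alkene would gain conjugation with the aryl ring.

As drawn, from left to right, this step is a [3,3]-sigmatropic rearrangement of an allylic imidate to an amide (the Overman type).

Let us read the drawing atom by atom before going on. N6 is the imidate nitrogen on C7. C7 also carries O5 and the trichloromethyl group. O5 is joined to C9, and C9 carries the aryl ring with its methoxy group as well as the alkene carbons C4 and C3. Counting round from N6 through C7, O5, C9 and C4 to C3 gives six atoms. N6-C3 forms and O5-C9 breaks. C7-O5 rises to a double bond and N6-C7 drops to a single bond. C9-C4 rises to a double bond and C4-C3 drops to a single bond.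

The forecaster reasoned that the benzylic position at C9 would stabilise positive charge as O5-C9 stretched. It reasoned that the trichloromethyl group on C7 would make O5 a good leaving partner. The forecaster concluded that both changing bonds would be long, and that the breaking bond would be the longer of the two. The forecaster argued that the cis alkene of the product would push the aryl group into a pseudoaxial site at some cost in energy. It judged that this cost would partly offset the benzylic stabilisation, and that the barrier would come from weighing the two. The forecaster concluded that bond breaking and bond forming would be roughly balanced, and that the transition state would be central.

Now to the calculation, beginning with the carbon-oxygen bond. The bond starts at O5-C9 measuring 1.44 Å at the reactant end of the path, and the optimised saddle point has O5-C9 measuring 2.03 Å at the transition state. The forecast of 2.30 Å for O5-C9 came out 0.27 Å too long.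

For the carbon-nitrogen bond, the product holds N6-C3 measuring 1.45 Å at the product end of the path, and the saddle point has N6-C3 measuring 2.34 Å at the transition state. The forecast of 2.15 Å for N6-C3 came out 0.19 Å too short.

Lengths are one measure of progress, and bond orders are another. By bond order is meant the Wiberg bond order in the IAO basis, by charge the IAO charge, at B3LYP-D3(BJ)/def2-SVP. The saddle point carries N6-C3 with a bond order of 0.22 at the transition state and O5-C9 with a bond order of 0.34. Around the imidate unit stand C7-O5 with a bond order of 1.38 and N6-C7 with a bond order of 1.60. Along the three-carbon chain stand C9-C4 with a bond order of 1.32 and C4-C3 with a bond order of 1.61.

Turning those orders into progress, N6-C3 has covered 22% of the way to its product bond order, while O5-C9 has covered 62% of the way to its product bond order. Bond breaking thus runs ahead of bond forming, whereas the forecaster had expected the two to be roughly balanced. On average the two forming and breaking bonds stand at 42% of their change in bond order, and the computed structure has a synchronicity of 0.53 at the transition state. The blind forecast that the transition state would be central holds: the transition state is central.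

That leaves the height of the climb. The level is ωB97M-V/def2-TZVP//B3LYP-D3(BJ)/def2-SVP in the gas phase and the energies are given in electronic energy, unless something else is named; a barrier is counted from the reactant at its lowest located minimum. The transition state computed for this step is a chair. The calculation arrives at a barrier in electronic energy above the reactant at its lowest located minimum at ωB97M-V/def2-TZVP//B3LYP-D3(BJ)/def2-SVP in the gas phase that comes to 36.4 kcal/mol. The blind forecast of 25.0 kcal/mol for the barrier in electronic energy above the reactant at its lowest located minimum at ωB97M-V/def2-TZVP//B3LYP-D3(BJ)/def2-SVP in the gas phase came out 11.4 kcal/mol too low.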